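`C[S:9][O:7][C@H:4](c1ccccn1)[C:8]#[CH:6]`

Two bonds to keep track of here, C6-S9 and C4-O7, in `C[S:9][O:7][C@H:4](c1ccccn1)[C:8]#[CH:6]>>C[S@:9]([CH:6]=[C:8]=[CH:4]c1ccccn1)=[O:7]`. As drawn, from left to right, this step is a [2,3]-sigmatropic rearrangement of a propargylic sulfenate to an allenyl sulfoxide.

C6-S9 is the new bond on the product side, and C4-O7 is the one that is gone. On the left sits the sulfenate: S9 carries a methyl group and O7, and O7 links to C4. C4 is a stereocentre as drawn, bearing one hydrogen, O7, C8 and a pyridine ring attached through the ring carbon next to nitrogen. C8 is triple-bonded to C6, the alkyne end, which bears one hydrogen. On the right sits the sulfoxide: S9 carries the methyl group, a double-bonded O7 and C6, and it is the stereocentre of the product as drawn. C6, C8 and C4 make up the allene, with one hydrogen on C6, and one hydrogen and the pyridine ring on C4. In the drawing, C8-C4 rises to a double bond, O7-S9 rises to a double bond, and C6-C8 drops to a double bond. The reacting atoms S9, O7, C4, C8 and C6 form a ring of five atoms at the transition state.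

A reaction energy is the difference between the reactant and the product, each at its lowest located minimum; the two levels differ in how the energy is computed, not in the structures: the geometries are those of B3LYP-D3(BJ)/def2-SVP; all energies are electronic energies in the gas phase. From M06-2X/def2-TZVP to ωB97M-V/def2-TZVP this step's reaction energy goes from -4.7 kcal/mol to -6.4 kcal/mol; that is a shift of -1.7 kcal/mol. Among the 138 steps counted for this class, the same change of level shifts the reaction energy by -2.6 kcal/mol in the median, by -3.4 kcal/mol to -1.9 kcal/mol in eight of ten; this step is among those counted and lies over that span. For a further step of this class, take 2.6 kcal/mol off the value at M06-2X/def2-TZVP, and the result estimates that step's reaction energy at ωB97M-V/def2-TZVP, usually to within 0.8 kcal/mol (how far that span reaches from its median); it is the shift's spread that the margin measures: how near either level comes to the true value is another matter. This step by the rule: -4.7 kcal/mol less 2.6 kcal/mol comes to -7.3 kcal/mol; the calculation at ωB97M-V/def2-TZVP has -6.4 kcal/mol, 0.9 kcal/mol away, outside the margin; taken over unchanged, the value at M06-2X/def2-TZVP would lie 1.7 kcal/mol from the one at ωB97M-V/def2-TZVP.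

How often such an estimate holds was counted on some computed cases of the class; for further cases it may hold less often.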